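In `C[Si](C)(C)[C@H:3]1[C:1](=O)[CH:9]=[C:5]1c1ccco1>>C[Si](C)(C)/[CH:3]=[C:5](\c1ccco1)[CH:9]=[C:1]=O`, C1-C3 is the bond that has to break, and C1-C9, C5-C3 and C9-C5 are the bonds that have to change order. As drawn, from left to right, this step is an electrocyclic ring opening of a cyclobutenone to a vinylketene. The reactant `C[Si](C)(C)[C@H:3]1[C:1](=O)[CH:9]=[C:5]1c1ccco1` is a cyclobutenone whose four-membered ring runs from C3 through C1, C9 and C5 and back to C3. C1 is the ketone carbon, bonded to the carbonyl oxygen, C3 and C9. C3 is the one saturated ring carbon: it carries a hydrogen and a trimethylsilyl group, and it is drawn as a stereocentre. C9 and C5 share the ring double bond. C9 carries a hydrogen, and C5 carries a furan ring, attached through the furan carbon next to the furan oxygen. The bond that breaks therefore joins the ketone carbon to the carbon that bears silicon, and the furan-bearing C5 is the other ring neighbour of C3. C1-C3 breaks and the four-membered ring opens. C1-C9 rises to a double bond, C5-C3 rises to a double bond, and C9-C5 drops to a single bond. The product is the open-chain vinylketene `C[Si](C)(C)/[CH:3]=[C:5](/[CH:9]=[C:1]=O)c1ccco1`. C1 now bears the oxygen and C9 through two cumulated double bonds, while C3 keeps its hydrogen and trimethylsilyl group on a new double bond to C5, drawn with silicon cis to the furan ring. On geometries from B3LYP-D3(BJ)/def2-SVP throughout: electronic energies in the gas phase, with barriers from the reactant at its lowest located minimum. This step's barrier reads 24.2 kcal/mol at B3LYP-D3(BJ)/def2-SVP and 26.9 kcal/mol at ωB97M-V/def2-TZVP, a move by +2.7 kcal/mol. Eight of ten of the 578 steps of its class computed alike show a move between +2.4 kcal/mol and +4.4 kcal/mol, with a median of +3.4 kcal/mol: this step lies inside that span. For a next step of this class computed alike: add the class's median to the barrier at B3LYP-D3(BJ)/def2-SVP and allow for 1.0 kcal/mol: so near the sum came to the barrier at ωB97M-V/def2-TZVP in eight of ten or more of these steps. This step's own sum, 27.6 kcal/mol, misses its barrier at ωB97M-V/def2-TZVP by 0.7 kcal/mol: within the allowance.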